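What can be read from `CC[N+:7](=[CH2:3])[O-:2].C[C:1](C)=[CH2:5]>>CC[N:7]1[CH2:3][C:1](C)(C)[CH2:5][O:2]1` before any energy is known? The forecaster thought that both new bonds would form in one transition state. The step drawn here, read from left to right, is a 1,3-dipolar cycloaddition of a nitrone to an alkene. Partner A is `[CH2:3]=[N+:7]([O-:2])CC`, which bears O2, C3 and N7, and partner B is `[CH2:5]=[C:1](C)C`, which bears C1 and C5.

The drawing settles a few things without any calculation. C1 carries the two methyl groups, and C5 is the methylene end of the alkene. C3 is the methylene end of the nitrone and is joined to N7, which also bears O2 and the ethyl group. C3-C1 and O2-C5 are the bonds that form, and the drawn product holds a five-membered ring of N7, C3, C1, C5 and O2.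

Which end of the alkene should go to which end of the nitrone? The forecaster reasoned that the filled orbital of the alkene would be polarised toward C5. It reasoned that the electronic preference would be to join C3 to C5. The drawn path joins C3 to C1. The forecaster judged that pairing to be the less favourable one, with the two methyl groups at the carbon that must approach C3. The step should therefore cost a barrier above that of the opposite pairing.

And the geometry of the saddle point? The forecaster reasoned that the small oxygen end would reach the terminal carbon C5 readily. The C3-C1 contact should stay the longer one, held back by the two methyl groups at C1. The forecaster concluded that the shorter carbon-oxygen contact would pull the transition state toward the middle of the path. A central transition state should be the result.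

What is needed now is a scale for the energies. Barriers are counted from the complex of the two partners; unless something else is named they are given in free energy (harmonic, 1 M), in the gas phase, at M06-2X/def2-TZVP//B3LYP-D3(BJ)/def2-SVP. What does it cost to bring each partner into its shape at the saddle point? The electronic distortion energy of partner A at B3LYP-D3(BJ)/def2-SVP in the gas phase, 15.6 kcal/mol, is larger than that of partner B, 11.6 kcal/mol. What do the distorted partners gain from each other? The attraction comes to an electronic interaction energy of -15.4 kcal/mol between the two distorted partners at the transition state at B3LYP-D3(BJ)/def2-SVP in the gas phase. The 15.6 kcal/mol of electronic energy to distort partner A, the 11.6 kcal/mol of electronic energy to distort partner B and the electronic interaction energy of -15.4 kcal/mol between them add up to the barrier of 11.8 kcal/mol in electronic energy above the separated molecules at B3LYP-D3(BJ)/def2-SVP in the gas phase. Which pair of frontier orbitals stands nearer in energy? The gap from the HOMO of partner B to the LUMO of partner A at B3LYP-D3(BJ)/def2-SVP, 6.0 eV, is smaller than the gap from the HOMO of partner A to the LUMO of partner B at B3LYP-D3(BJ)/def2-SVP, 6.6 eV.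

The quantity in question is still to come. Its height comes out as a 26.3 kcal/mol barrier in free energy (harmonic, 1 M) above the complex of the two partners at M06-2X/def2-TZVP//B3LYP-D3(BJ)/def2-SVP in the gas phase. The blind forecast of 21.0 kcal/mol for the barrier in free energy (harmonic, 1 M) above the complex of the two partners at M06-2X/def2-TZVP//B3LYP-D3(BJ)/def2-SVP in the gas phase was 5.3 kcal/mol too low. How does the step end? The whole step carries a -18.1 kcal/mol reaction energy in free energy (harmonic, 1 M) between the minima at the two ends of the path at M06-2X/def2-TZVP//B3LYP-D3(BJ)/def2-SVP in the gas phase.

The contacts are the next thing to check, one at a time. The optimised structure has C3-C1 at 2.15 Å at the transition state. The forecast of 2.35 Å for C3-C1 was 0.20 Å too long. As a yardstick, the finished ring has C3-C1 at 1.57 Å at the product end of the path. The other contact needs the same test. Here the optimised structure has O2-C5 at 2.12 Å at the transition state. The forecast of 2.05 Å for O2-C5 was 0.07 Å too short, which counts as a hit. Its yardstick is O2-C5 at 1.43 Å at the product end of the path.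

Lengths leave open how much bonding has arrived, and a second measure has to be defined. Charges are IAO charges and bond orders are Wiberg bond orders in the IAO basis, at B3LYP-D3(BJ)/def2-SVP. Has charge passed between the partners by the saddle point? The calculation assigns a net charge of -0.02 e on partner A at the transition state and a net charge of 0.02 e on partner B at the transition state. And atom by atom? A charge of -0.27 e on C3 at the reactant end of the path stands beside a charge of -0.19 e on C3 at the transition state. The pair for O2 is a charge of -0.51 e on O2 at the reactant end of the path and a charge of -0.43 e on O2 at the transition state.

What of the bonds that were already there? The saddle point keeps C3-N7 with a bond order of 1.35, C1-C5 with a bond order of 1.48 and N7-O2 with a bond order of 1.22. How much of the two new bonds exists at that point? The bond order of C3-C1 at the transition state, 0.40, and that of O2-C5, 0.37, are about the same. C3-C1 stands at 42% of its change in bond order at the transition state, and O2-C5 stands at 38% of its change in bond order. On average the two forming bonds stand at 40% of their change in bond order. The measure of balance between them is a synchronicity of 0.94 at the transition state. Where, then, does the saddle point lie along the path? The blind forecast that the transition state would be central does not hold: the saddle point is early.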